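Two bonds have to be made in `C[C:5](C)=[N+:7]=[N-:9].C[C:1](CO)=[CH2:2]>>C[C:5]1(C)[N:7]=[N:9][C@@:1](C)(CO)[CH2:2]1`: C5-C2 and N9-C1. As drawn, from left to right, this step is a 1,3-dipolar cycloaddition of a diazo compound to an alkene. On the left stands the diazo compound `C[C:5](C)=[N+:7]=[N-:9]`, in which C5 carries two methyl groups and a double bond to N7; N7 bears a formal positive charge and is double-bonded to the terminal N9, which bears a formal negative charge. Its partner is the alkene `C[C:1](CO)=[CH2:2]`, whose double bond joins C1 to the methylene end C2; C1 also carries a methyl group and a hydroxymethyl group. On the right stands a single neutral molecule, `C[C:5]1(C)[N:7]=[N:9][C@@:1](C)(CO)[CH2:2]1`, with a five-membered ring of three carbon atoms and two nitrogen atoms, the nitrogen atoms being neighbours joined by a double bond. No bond breaks outright. C5-N7 drops to a single bond, and C2-C1 drops to a single bond. The formal charges on N7 and N9 are gone on the product side. In the product, C5 has four single bonds, to N7, C2 and its two methyl groups, and C2 is a ring methylene between C5 and C1. C1 is a stereocentre, drawn with one defined configuration, and is bonded to N9, C2, its methyl group and its hydroxymethyl group. A reaction energy is the difference between the separate, relaxed molecules of the two sides; one set of geometries, optimised at B3LYP-D3(BJ)/def2-SVP, serves both levels; all energies are electronic energies in the gas phase. At B3LYP/def2-SVP this step's reaction energy is -31.0 kcal/mol; at B3LYP-D3(BJ)/def2-SVP it is -39.3 kcal/mol: a shift of -8.3 kcal/mol. In this class, with 719 steps counted, the shift has a median of -7.8 kcal/mol, eight of ten from -9.7 kcal/mol to -6.3 kcal/mol; among those counted, this step lies inside that span. For a further step in this class, the class's rule gives that step's reaction energy at B3LYP-D3(BJ)/def2-SVP as the one at B3LYP/def2-SVP less 7.8 kcal/mol, give or take 1.9 kcal/mol, as far as that span reaches from the median; the margin is on the shift between the two levels alone, not on how accurate either level is. This step by the rule: -31.0 kcal/mol less 7.8 kcal/mol comes to -38.8 kcal/mol; the value computed at B3LYP-D3(BJ)/def2-SVP is -39.3 kcal/mol; the two values lie 0.5 kcal/mol apart, inside the margin.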